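In the reaction `c1cccc2c1c(C(=O)N(c1cnc(OC)c[c:2]1)C[CH:6]=[CH2:5])[nH]n2>>c12c(C(N3C[C@H:6]([CH2:5])[c:2]4cc(ncc34)OC)=O)[nH]nc2cccc1`, C2 is the radical carbon of a pyridine ring that carries a methoxy group. The ring carbon next to C2 bears the amide nitrogen, and that nitrogen also carries the carbonyl of the amide and an allyl group. C6 is the internal alkene carbon of that allyl group, and C5 is its terminal methylene end. One bond forms, C6-C2, and C5-C6 falls to a single bond, which leaves the unpaired electron on C5 in the product. The reaction is a five-membered ring closure by an aryl radical onto an allyl group.

The forecaster reasoned that a very reactive, unstabilised aryl radical would trade a weak alkene pi bond for a strong sigma bond. It expected an early transition state for that exchange. The forecaster thought the tether would add some cost, since the allyl arm would have to fold over the ring edge. The methoxy group and the ring nitrogen should make the radical slightly more electrophilic, which might lower the barrier a little. An early transition state should keep C6-C2 long, and the short tether should pull it somewhat shorter than in an open addition.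

Turning to the calculation, the reactant has a C5-C6 length of 1.32 Å at the path's reactant end. The saddle point shows a C6-C2 separation of 2.33 Å in the transition structure and a C5-C6 distance of 1.34 Å at the saddle point. Next come a C6-C2 distance of 1.51 Å at the path's end and a C5-C6 distance of 1.48 Å at the path's end. For the forming bond, the blind forecast of 2.27 Å for C6-C2 at the saddle came out 0.06 Å too short.

How high is the step? Gas-phase electronic energy is meant, measured from the path's first minimum. The neural network potential OrbMol v2 provided both energies and geometries. The calculation finds a 2.5 kcal/mol barrier. The blind forecast of 5.5 kcal/mol for the barrier proved 3.0 kcal/mol too high. The energy balance of the step is a reaction energy of -35.7 kcal/mol from one end of the path to the other. The barrier is that of a single initial conformer. The potential was trained to match ωB97M-V in def2-TZVPD.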